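Which groups sit on the reacting atoms of `CC/[N:8]=[C:5](\C)[O:2][C:4](=O)C#N>>CC[N:8]([C:5](C)=[O:2])[C:4](=O)C#N`? As drawn, from left to right, this step is a Mumm rearrangement.

On the left, N8 has two bonded neighbours: an ethyl group on a single bond and C5 on a double bond. C5 also carries a methyl group and O2. O2 links C5 to C4, and C4 is a carbonyl carbon that bears a cyano group.

What stands at these atoms on the right? N8 now has three bonded carbons: the ethyl carbon, C5 and C4. Two carbonyl groups sit on N8, one made of C5 and O2, the other built on C4, with the cyano group on C4.

Which bonds change? The new bond N8-C4 forms and O2-C4 breaks. O2 and N8 are both bonded to C5 in the reactant, so C4 passes from one neighbour of C5 to the other. C5-O2 rises to a double bond, and C5-N8 drops to a single bond.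

The barriers told here are electronic energies, all at B3LYP-D3(BJ)/def2-SVP; barriers are heights above the reactant at its lowest located minimum; no structure was relaxed in a solvent model: each such model acts on the gas-phase geometries as they are. For this step the calculation gives a barrier of 12.6 kcal/mol in a conductor-like polarizable continuum model of acetonitrile and of 12.3 kcal/mol in the SMD (solvation model based on density) continuum model of acetonitrile: the change of model shifts the barrier by -0.3 kcal/mol. Looking at all 155 counted steps of this class, the barrier shifts by a median of -0.5 kcal/mol, in eight of ten steps by -0.8 kcal/mol to -0.3 kcal/mol; this step is one of the counted; it lies at the upper edge of that span. Turning to a further step of this class, the estimate of the barrier in the SMD model of acetonitrile is the value in the conductor-like model of acetonitrile less 0.5 kcal/mol; the margin that goes with the estimate is 0.3 kcal/mol, the farthest that the span runs from its median; the margin is as wide as the shift scatters in the class and says nothing of a model's accuracy; with 0.3 kcal/mol of margin on 0.5 kcal/mol, eight cases of ten share the sign of the shift, while its size runs from -0.8 kcal/mol to -0.3 kcal/mol. Carried out on this step, the rule gives 12.6 kcal/mol less 0.5 kcal/mol, that is 12.1 kcal/mol; the barrier computed in the SMD model of acetonitrile is 12.3 kcal/mol, a distance of 0.2 kcal/mol, inside the margin; had nothing been taken off, 0.3 kcal/mol would lie between the two.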